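`Fc1ccccc1[C:2]#[N+:8][S-:1].CO[C:4]#[C:5]C>>CO[c:4]1[c:2](-c2ccccc2F)[n:8][s:1][c:5]1C`

`Clc1ccc([C:2]#[N+:8][S-:1])cc1.CO[C:4]#[C:5]C>>CO[c:4]1[c:2](-c2ccc(Cl)cc2)[n:8][s:1][c:5]1C`

Taken from left to right as drawn, each of the two reactions is a 1,3-dipolar cycloaddition of a nitrile sulfide to an alkyne.

The 2-fluorophenyl member and the 4-chlorophenyl member share their alkyne, in which C4 carries a methoxy group and C5 a methyl group. On the left-hand side of each stand two separate molecules: that alkyne and an aryl nitrile sulfide, in which C2 is triple-bonded to N8, N8 bears a formal positive charge and the terminal S1 a formal negative charge. On the right-hand side of each stands one neutral molecule, built around a five-membered ring of three carbon atoms, one nitrogen atom and one sulfur atom. Two bonds form, the same in both members: C2-C4 and S1-C5. The ring runs C4, C2, N8, S1, C5 and back to C4. No bond between labelled atoms is gone from the right-hand side; the triple bonds C2-N8 and C4-C5 of the left-hand side are drawn there as ring bonds. The one group changed from member to member is the aryl group on C2: 2-fluorophenyl in one, 4-chlorophenyl in the other. On both sides it sits directly on C2, an atom whose bonds change. The halogen lies further off: fluorine on the aryl ring carbon next to the one attached to C2, chlorine on the aryl ring carbon opposite that one.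

The four numbers rest on the structures optimised at B3LYP-D3(BJ)/def2-SVP; neither the kind of energy nor the medium changes: each number is an electronic reaction energy in the gas phase; one definition serves both members: right-hand side less left-hand side, taken between the separate, relaxed molecules of the two sides; lower means further towards the negative; at 1.0 kcal/mol or less apart, two reaction energies are too close to call.

At B3LYP/def2-SVP the reaction energy of the 2-fluorophenyl member is -71.9 kcal/mol and that of the 4-chlorophenyl member -74.2 kcal/mol: a difference of 2.3 kcal/mol, and the 4-chlorophenyl member lies lower.

For the reaction energy at B3LYP-D3(BJ)/def2-SVP the calculation returns -81.9 kcal/mol for the 2-fluorophenyl member and -84.1 kcal/mol for the 4-chlorophenyl member, so that the 4-chlorophenyl member lies 2.2 kcal/mol lower.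

Subtracting the 2-fluorophenyl member's reaction energy from the 4-chlorophenyl member's gives the energy of a formal exchange: the 4-chlorophenyl member's reaction forwards, the 2-fluorophenyl member's backwards.

Between B3LYP/def2-SVP and B3LYP-D3(BJ)/def2-SVP the shifts in reaction energy are -10.0 kcal/mol for the 2-fluorophenyl member, -9.9 kcal/mol for the 4-chlorophenyl member; the difference between the two changes by 0.1 kcal/mol, from -2.3 kcal/mol to -2.2 kcal/mol.

For 434 counted pairs from 325 reactions of the class, the median shift of a reaction energy is 8.4 kcal/mol in size, the median change of a difference 0.3 kcal/mol; eight in ten differences change by 0.9 kcal/mol or less; a lower member can be named at B3LYP/def2-SVP in 262 pairs: at B3LYP-D3(BJ)/def2-SVP the same member is lower in 212, the other in none, and the call is too close in 50; the pairs counted for the class include this pair.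

For a pair of the class that was not counted, the difference at B3LYP/def2-SVP serves as the estimate at B3LYP-D3(BJ)/def2-SVP, to within 0.9 kcal/mol eight times out of ten; in 212 of the 262 ranked pairs the lower member stays the same; for a single reaction energy the median shift is 8.4 kcal/mol: at least twice a difference's 0.3 kcal/mol; the counts compare one setting with the other and give no verdict on either level.

Held against that rule, this pair's difference changes by 0.1 kcal/mol, within the rule's 0.9 kcal/mol; the 4-chlorophenyl member stays the lower member, at B3LYP/def2-SVP and at B3LYP-D3(BJ)/def2-SVP.

How often such an estimate holds was counted on some computed cases of the class; for further cases it may hold less often.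

On the same geometries the more reliable ωB97M-V/def2-TZVP gives reaction energies of -90.2 kcal/mol for the 2-fluorophenyl member and -91.7 kcal/mol for the 4-chlorophenyl member.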